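`CC(C)(C)O[C:4](=[CH2:2])[CH-:1][N+:3](C)=[CH2:9]>>CC(C)(C)O[C:4]1=[CH:1][N:3](C)[CH2:9][CH2:2]1`

`CO[C:4](=[CH2:2])[CH-:1][N+:3](C)=[CH2:9]>>CO[C:4]1=[CH:1][N:3](C)[CH2:9][CH2:2]1`

Taken from left to right as drawn, the one reaction is a 1,5-electrocyclisation of a C-vinyl azomethine ylide and so is the other.

The tert-butoxy member and the methoxy member share one five-atom chain, C2, C4, C1, N3, C9, with a methyl group on N3 and an oxygen on C4. On the left-hand side of each reaction that chain is open: a methylene end C2 double-bonded to C4, a carbanion carbon C1, and a positive nitrogen N3 double-bonded to the methylene end C9. The right-hand side of each reaction is a neutral compound with a five-membered ring of four carbons and one nitrogen. Its ring runs C4, C1, N3, C9, C2 and back to C4. The right-hand side has one new bond, C9-C2, joining the two ends of the chain, and no bond between two atoms is lost outright. C1-C4 rises to a double bond, while N3-C9 and C4-C2 each drop to a single bond. The formal charges on C1 and N3 are gone. The one group changed is on C4: tert-butoxy in the tert-butoxy member, methoxy in the methoxy member. On both sides it is bonded through its oxygen directly to C4, an atom whose bonds change, and C4 is next to C2, one end of the new bond.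

The four reaction energies are electronic energies, computed for the gas phase; structures are not part of the comparison: reactants and products are those optimised at B3LYP-D3(BJ)/def2-SVP for both levels; which member has the lower, that is the more negative, reaction energy is said only for differences above 1.0 kcal/mol; either member's reaction energy is a difference between the reactant and the product, each at its lowest located minimum: right-hand side less left-hand side.

The reaction energies at B3LYP/def2-SVP are -36.2 kcal/mol (the tert-butoxy member) and -34.7 kcal/mol (the methoxy member); the two differ by 1.5 kcal/mol, with the tert-butoxy member the lower.

At B3LYP-D3(BJ)/def2-SVP, -35.6 kcal/mol is computed as the reaction energy of the tert-butoxy member, -35.0 kcal/mol as that of the methoxy member; with a difference of 0.6 kcal/mol no lower member is named.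

On paper, the methoxy member's reaction forwards and the tert-butoxy member's backwards add up to an exchange, whose energy is the methoxy member's reaction energy less the tert-butoxy member's.

Between B3LYP/def2-SVP and B3LYP-D3(BJ)/def2-SVP the shifts in reaction energy are +0.6 kcal/mol for the tert-butoxy member, -0.3 kcal/mol for the methoxy member: the difference goes from +1.5 kcal/mol to +0.6 kcal/mol, a change of 0.9 kcal/mol.

For 122 pairs from 78 reactions of the class, one reaction energy shifts by 0.6 kcal/mol and a pair's difference by 0.2 kcal/mol (median sizes); in eight pairs out of ten the difference changes by 0.7 kcal/mol at most; ranking is possible at B3LYP/def2-SVP for 107 pairs: at B3LYP-D3(BJ)/def2-SVP the ranking comes out the same in 105, opposite in none, too close to call in 2; this pair is part of that count.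

In the case of one more pair from this class, no correction is applied: the difference at B3LYP/def2-SVP is taken over at B3LYP-D3(BJ)/def2-SVP, and eight times out of ten that misses by 0.7 kcal/mol or less; of the 107 ranked pairs the ranking survives in 105; the 0.2 kcal/mol of a difference compares with 0.6 kcal/mol for a reaction energy on its own: at least double; the accuracy of either level is not what these counts test.

Carried over unchanged, this pair's difference would be off by 0.9 kcal/mol, outside the 0.7 kcal/mol allowed; the ranking that can be given at B3LYP/def2-SVP, with the tert-butoxy member lower, is too close to call at B3LYP-D3(BJ)/def2-SVP.

How often such an estimate holds was counted on some computed cases of the class; for further cases it may hold less often.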